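`C[N+:4](=[CH2:3])[CH2-:1].CS[C:5]#[C:2]C`

What does an ethyl group on C3 do to this ring-forming reaction, compared with a plain hydrogen in that position?

Let us begin with what stays the same. Both reactions use the alkyne `CS[C:5]#[C:2]C`, with a methyl group on C2 and, on C5, a sulfur atom that carries a methyl group. Both also use a three-atom unit in which N4 bears a methyl group and stands between C1 and C3. Here is the hydrogen member as drawn: `C[N+:4](=[CH2:3])[CH2-:1].CS[C:5]#[C:2]C>>CS[C:5]1=[C:2](C)[CH2:3][N:4](C)[CH2:1]1`. Read it from left to right. C3-C2 forms, C1-C5 forms, and a ring of five atoms closes through C1, N4, C3, C2 and C5. C3-N4 drops to a single bond, and C2-C5 goes from a triple bond to a double bond.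

The one change lies in the partner `CC/[CH:3]=[N+:4](/C)[CH2-:1]`, where an ethyl group replaces a hydrogen on C3. The group stands directly on a reacting atom, the one at which C3-C2 forms. Everything else in the two reactions is identical.

That leaves three things to ask. What happens to the barrier? How do the two new bonds stand at each transition state? Where does each step end?

Take the barrier now. Energies are given in electronic energy at ωB97M-V/def2-TZVP//B3LYP-D3(BJ)/def2-SVP in the gas phase and a barrier is counted from the separated molecules, unless something else is named. With that agreed, from the hydrogen member to the ethyl member the barrier in electronic energy above the separated molecules at ωB97M-V/def2-TZVP//B3LYP-D3(BJ)/def2-SVP in the gas phase goes up by 1.9 kcal/mol, from -1.5 kcal/mol to 0.4 kcal/mol.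

Next, look at the two transition states, and judge them for yourself. The ethyl group sits on C3. The bond to ask about is C3-C2, and then C1-C5. How far has each one come? By bond order is meant the Wiberg bond order in the IAO basis, at B3LYP-D3(BJ)/def2-SVP. Start with the member that carries only hydrogen. At the transition state of the hydrogen member, C3-C2 and C1-C5 are about equally far along. Now turn to the partner with the ethyl group, where C3-C2 and C1-C5 are about equally far along at the transition state of the ethyl member. Setting the two side by side, the two members are about the same in the mean share of their change in bond order that the two forming bonds have made, the share of its change in bond order that C3-C2 has made, the share of its change in bond order that C1-C5 has made and the synchronicity, all at the transition state. As for the place of the saddle point along the path, the transition state is early in both members.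

Where does each step end? The products are the rings `CS[C:5]1=[C:2](C)[CH2:3][N:4](C)[CH2:1]1` and `CC[C@@H:3]1[C:2](C)=[C:5](SC)[CH2:1][N:4]1C`, the second with its ethyl group on the ring carbon C3. For these two rings, the reaction energy in electronic energy between the separate, relaxed molecules of the two sides at ωB97M-V/def2-TZVP//B3LYP-D3(BJ)/def2-SVP in the gas phase for the hydrogen member, -87.1 kcal/mol, and that for the ethyl member, -86.4 kcal/mol, are about the same.

One pair of barriers remains to set beside the first: the barrier in electronic energy above the separated molecules at B3LYP-D3(BJ)/def2-SVP in the gas phase for the hydrogen member, -4.2 kcal/mol, is lower than that for the ethyl member, -3.0 kcal/mol.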